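`C[C:3]#[N+:8][S-:9].C[C:2](C)=[CH:5]C1CC1`

Take the bonds C3-C2 and S9-C5, the two you have to make, and find their atoms in this reaction: `C[C:3]#[N+:8][S-:9].C[C:2](C)=[CH:5]C1CC1>>C[C:3]1=[N:8][S:9][C@@H:5](C2CC2)[C:2]1(C)C`. The step drawn here, read from left to right, is a 1,3-dipolar cycloaddition of a nitrile sulfide to an alkene. What is on the left? One molecule is a short chain: C3 bears a methyl group and is triple-bonded to N8, N8 carries a formal plus charge, and S9, bonded to N8, carries a formal minus charge. The other is an alkene with a double bond between C2 and C5; C2 bears two methyl groups, and C5 bears one hydrogen and a cyclopropyl group. Is any bond broken outright? None is: C2-C5 drops to a single bond, and C3-N8, drawn triple on the left, is drawn double on the right. What do you get? The product is a neutral ring of five atoms, C3, N8, S9, C5 and C2. Its methyl-bearing C3 is bonded to C2 with the two methyl groups, and C5, with the cyclopropyl group, is bonded to S9 and drawn as a stereocentre. The structures are the gas-phase ones throughout, and a solvent model is laid on them in single-point calculations; all barriers rest on electronic energies from B3LYP-D3(BJ)/def2-SVP; every barrier is taken from the separated molecules. For this step the calculation gives a barrier of 8.8 kcal/mol in the gas phase and of 10.6 kcal/mol in a conductor-like polarizable continuum model of toluene: the change of medium shifts the barrier by +1.8 kcal/mol. With 570 steps of this class counted, the shifts centre on a median of +1.4 kcal/mol, with eight of ten inside +0.9 kcal/mol to +2.3 kcal/mol; this step is one of the counted; it lies within that span. For a further step that belongs to this class, the class's rule gives that step's barrier in the conductor-like model of toluene as the one in the gas phase plus 1.4 kcal/mol; the margin that goes with the estimate is 0.9 kcal/mol, the span's greatest distance from the median; the margin is on the shift alone, not on how true the continuum model is; with 0.9 kcal/mol of margin on 1.4 kcal/mol, eight cases of ten share the sign of the shift, while its size runs from +0.9 kcal/mol to +2.3 kcal/mol. Worked through for this step, 8.8 kcal/mol plus 1.4 kcal/mol equals 10.2 kcal/mol; computed in the conductor-like model of toluene, the barrier is 10.6 kcal/mol; the two lie 0.4 kcal/mol apart, inside the margin; had nothing been added, 1.8 kcal/mol would lie between the two.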